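The ring in which the bonds change is the place to look, and the step around it is `FC(F)(F)c1cccc(C[S:5][O:6][CH2:9][C:7]#[CH:3])c1>>FC(F)(F)c1cccc(C[S@@:5]([CH:3]=[C:7]=[CH2:9])=[O:6])c1`. At the saddle point the reacting atoms S5, O6, C9, C7 and C3 form a ring of five.

Start on the left. The sulfur S5 carries a benzyl group, with a trifluoromethyl group at the meta position of the arene, and S5 is also bonded to the oxygen O6. That oxygen is bonded to the methylene carbon C9, C9 is bonded to the alkyne carbon C7, and C7 is triple-bonded to the terminal carbon C3. On the right, S5 is bonded to C3 and double-bonded to O6, and C3, C7 and C9 make up an allene with C9 as a methylene end. Reading across the arrow, C3-S5 forms and C9-O6 breaks. C7-C9 rises to a double bond, O6-S5 rises to a double bond, and C3-C7 goes from triple to double. The benzyl group and its arene come across as drawn, with none of their bonds touched. The step drawn here, read from left to right, is a [2,3]-sigmatropic rearrangement of a propargylic sulfenate to an allenyl sulfoxide.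

Anyone planning to make this allene has two questions. How high is the barrier, and how much does that number depend on the level of theory used? And does the step give off energy or take it up, at each of those levels?

The saddle point and the minima on both sides were optimised at B3LYP-D3(BJ)/def2-SVP, and every other level here is a single point on those structures. What follows is electronic energy at B3LYP-D3(BJ)/def2-SVP in the gas phase wherever nothing else is named, with each barrier counted from the reactant at its lowest located minimum.

Start with a change of basis set under the same functional: set against B3LYP-D3(BJ)/def2-SVP, B3LYP-D3(BJ)/6-31G(d)//B3LYP-D3(BJ)/def2-SVP lowers the barrier, counted from the reactant at its lowest located minimum, by 1.5 kcal/mol, both in electronic energy in the gas phase. Next comes another functional on that second basis set: set against B3LYP-D3(BJ)/def2-SVP, M06-2X/6-31G(d)//B3LYP-D3(BJ)/def2-SVP raises the barrier, counted from the reactant at its lowest located minimum, by 6.8 kcal/mol, both in electronic energy in the gas phase. The third single point brings a new functional and a new basis set: set against B3LYP-D3(BJ)/def2-SVP, ωB97M-V/def2-TZVP//B3LYP-D3(BJ)/def2-SVP raises the barrier, counted from the reactant at its lowest located minimum, by 2.2 kcal/mol, both in electronic energy in the gas phase.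

With the shifts in hand, the barriers themselves come next, each one tied to the name of its level. Keeping the structures of the saddle point and of the minima on both sides as B3LYP-D3(BJ)/def2-SVP gave them, the barrier in electronic energy above the reactant at its lowest located minimum in the gas phase is 22.0 kcal/mol at B3LYP-D3(BJ)/def2-SVP, 20.5 kcal/mol at B3LYP-D3(BJ)/6-31G(d), 28.8 kcal/mol at M06-2X/6-31G(d) and 24.2 kcal/mol at ωB97M-V/def2-TZVP.

Now the far end of the path, the allene on the right set against the alkyne on the left. The level of the structures opens with a reaction energy of 1.4 kcal/mol in electronic energy between the separate, relaxed molecules of the two sides at B3LYP-D3(BJ)/def2-SVP in the gas phase. Next comes a reaction energy of -1.8 kcal/mol in electronic energy between the separate, relaxed molecules of the two sides at B3LYP-D3(BJ)/6-31G(d)//B3LYP-D3(BJ)/def2-SVP in the gas phase. Beside it stands a reaction energy of 6.0 kcal/mol in electronic energy between the separate, relaxed molecules of the two sides at M06-2X/6-31G(d)//B3LYP-D3(BJ)/def2-SVP in the gas phase. The third single point closes the series with a reaction energy of -4.9 kcal/mol in electronic energy between the separate, relaxed molecules of the two sides at ωB97M-V/def2-TZVP//B3LYP-D3(BJ)/def2-SVP in the gas phase.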